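`CC(=O)[C:1]1=[CH:10][CH2:4][S:8](=O)(=O)[CH2:3][CH:7]=[C:6]1C`

Look at the drawing with me, and you find S8 carrying two oxygens and standing between two methylene carbons, C3 and C4, while C1 carries an acetyl group and C6 a methyl group: `CC(=O)[C:1]1=[CH:10][CH2:4][S:8](=O)(=O)[CH2:3][CH:7]=[C:6]1C>>CC(=O)/[C:1]([CH:10]=[CH2:4])=[C:6](\C)[CH:7]=[CH2:3].O=[S:8]=O`. As drawn, from left to right, this step is a cheletropic loss of sulfur dioxide from a 2,7-dihydrothiepine 1,1-dioxide to a hexa-1,3,5-triene whose middle double bond is cis along the chain. In the triene that forms, the chain runs cis through the middle double bond, so the two other groups on that bond, one of them a methyl group, stand cis to each other; whether the bond is labelled E or Z depends only on the priority ranks of its groups. What is the molecule on the left? It is a seven-membered ring of six carbons and S8, in the sequence C1, C10, C4, S8, C3, C7, C6. Its two double bonds, C1-C10 and C6-C7, stand on either side of the ring bond C1-C6. C10 and C7 each carry one hydrogen, and each is bonded to one of the methylene carbons. And on the right? You have two separate molecules: sulfur dioxide, which holds S8 and its two oxygens, and an open chain of six carbons running C4, C10, C1, C6, C7, C3. Which bonds are gone? C4-S8 breaks and C3-S8 breaks, and the ring opens. Which bonds are new? No pair of atoms is joined on the right that was unjoined on the left. C4-C10, C1-C6 and C7-C3 each rise to a double bond, and C10-C1 and C6-C7 each drop to a single bond. The geometries come from B3LYP-D3(BJ)/def2-SVP and stay the same at both levels; the energies are electronic, in the gas phase; by reaction energy is meant the difference between the separate, relaxed molecules of the two sides. This step's reaction energy is 18.5 kcal/mol at B3LYP-D3(BJ)/def2-SVP and 20.9 kcal/mol at B3LYP-D3(BJ)/def2-TZVP: the reaction energy shifts by +2.4 kcal/mol. For this class (137 counted steps), shifts run from +1.7 kcal/mol to +3.9 kcal/mol in eight cases of ten, with a median of +3.2 kcal/mol; this step, one of those counted, lies inside that span. For a further step in this class, add 3.2 kcal/mol to its reaction energy at B3LYP-D3(BJ)/def2-SVP to estimate the one at B3LYP-D3(BJ)/def2-TZVP, usually to within 1.5 kcal/mol (how far that span reaches from its median); the margin is on the shift between the two levels alone, not on how accurate either level is. For this step the rule yields 18.5 kcal/mol plus 3.2 kcal/mol, that is 21.7 kcal/mol; at B3LYP-D3(BJ)/def2-TZVP the calculation gives 20.9 kcal/mol; the two values lie 0.8 kcal/mol apart, inside the margin.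

How often such an estimate holds was counted on some computed cases of the class; for further cases it may hold less often.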